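The reactant, `C[SiH:2](C)[C@H:7]1[CH:8]=[CH:5][CH:3]=[C:1]1Cl`, is a five-membered carbon ring with one saturated carbon, C7. That carbon bears the dimethylsilyl group and one hydrogen. Its ring neighbours are C8, which carries a hydrogen, and C1, which carries the chlorine. In the product, `C[SiH:2](C)[C@@:1]1(Cl)[CH:7]=[CH:8][CH:5]=[CH:3]1`, silicon and chlorine both stand on C1, and C7 is a vinylic carbon bearing one hydrogen. Reading the two drawings against each other, Si2-C1 forms and Si2-C7 breaks. C7-C8 and C3-C5 rise to double bonds, and C1-C3 and C5-C8 drop to single bonds. The step drawn here, read from left to right, is a [1,5]-sigmatropic shift of a silyl group around a cyclopentadiene ring.

From these structures the forecaster reasoned that silyl groups would migrate around such a ring with ease. It reasoned that silicon would bridge C7 and C1 at once. It thought that the chlorine on the destination carbon would add a penalty to the barrier. The transition state was thought to be central, with the bridging silicon roughly midway between C7 and C1. The forecaster pictured one cyclic array of coupled bond changes, and it expected a single stage with no intermediate. Si2-C7 should lengthen as Si2-C1 shortens, and the forecaster assumed that neither event would take precedence. The forecaster inferred a value for the barrier from that ease and that penalty.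

The path can now be followed along the two silicon contacts. What follows is electronic energy at B3LYP-D3(BJ)/def2-SVP in the gas phase wherever nothing else is named, with each barrier counted from the minimum at the reactant end of the path. Bond orders are Wiberg bond orders in the IAO basis. Si2-C1 and Si2-C7 are the bonds to look at. 49% into the stretch of the path in which the bonds change, the electronic energy at B3LYP-D3(BJ)/def2-SVP in the gas phase stands at 17.5 kcal/mol above the minimum at the reactant end of the path; Si2-C1 is 2.25 Å long (bond order 0.33), Si2-C7 is 2.18 Å long (0.42). Where does the transition state lie? The transition state lies at 52% of the stretch of the path in which the bonds change. The blind forecast that the transition state would be central holds: judged by how far the bond changes have come, the transition state is central.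

The climb to that saddle point is computed as a barrier in electronic energy above the minimum at the reactant end of the path at B3LYP-D3(BJ)/def2-SVP in the gas phase that comes to 17.7 kcal/mol. Next to it stands a barrier in electronic energy above the minimum at the reactant end of the path at ωB97M-V/def2-TZVP//B3LYP-D3(BJ)/def2-SVP in the gas phase that comes to 15.9 kcal/mol. On the height, the blind forecast of 15.0 kcal/mol for the barrier in electronic energy above the minimum at the reactant end of the path at B3LYP-D3(BJ)/def2-SVP in the gas phase lies 2.7 kcal/mol under the calculated value.

Do Si2-C7 and Si2-C1 change one after the other, or as a pair? The blind forecast that the two bonds would change together along the path holds: along the path Si2-C7 and Si2-C1 change together. Si2-C7 reaches half of its change at 51% of the stretch of the path in which the bonds change, and Si2-C1 reaches half of its change at 54% of that stretch. At the transition state, Si2-C7 and Si2-C1 are about equally far along. Now the shape of the path: the blind forecast that the path would run in one stage holds: along the path the bonds change in one stage.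

Beyond the saddle point, C1 and C7 remain the atoms to look at. 75% into the stretch of the path in which the bonds change, the electronic energy at B3LYP-D3(BJ)/def2-SVP in the gas phase stands at 12.6 kcal/mol above the minimum at the reactant end of the path; Si2-C1 is 2.04 Å long (bond order 0.62), Si2-C7 is 2.42 Å long (0.14). At 75% of that stretch the path is not yet at its end: the energy there lies 8.9 kcal/mol above the minimum at the product end of the path. The whole step carries a reaction energy in electronic energy between the minima at the two ends of the path at B3LYP-D3(BJ)/def2-SVP in the gas phase that comes to 3.7 kcal/mol.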